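`C[S:3][O:5][CH2:4][C:2]#[C:7]CC#N`

Start with what sits where on the drawing. Sulfur S3 carries a methyl group and is bonded to oxygen O5. O5 sits on the methylene carbon C4, and C4 is bonded to the alkyne carbon C2. The other alkyne carbon, C7, carries a methylene that ends in a cyano group. The starting material is an open chain, with no ring anywhere. The reaction as drawn is `C[S:3][O:5][CH2:4][C:2]#[C:7]CC#N>>C[S@@:3](=[O:5])[C:7](CC#N)=[C:2]=[CH2:4]`.

The step drawn here, read from left to right, is a [2,3]-sigmatropic rearrangement of a propargylic sulfenate to an allenyl sulfoxide.

Now read off what has to change. A new bond C7-S3 forms and C4-O5 breaks. C2-C4 rises to a double bond, and O5-S3 rises to a double bond. C7-C2 is drawn triple on the left and double on the right. On the right, sulfur carries the methyl group, the oxygen and C7, while C4 has become the methylene end of the allene. The methyl group and the cyano group stay as they were drawn. At the transition state the reacting atoms S3, O5, C4, C2 and C7 form a ring of five atoms.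

What would a chemist guess with only this drawing in hand? The forecaster reasoned that sulfur would attack C7 through a single cyclic transition state with no intermediate, and it expected the path to run in one stage. The forecaster argued that the step should be strongly downhill because a weak sulfur-oxygen single bond would be traded for a strong sulfinyl bond. The forecaster concluded that a downhill step of this sort should have an early transition state. The forecaster thought that the carbon-oxygen bond at C4 would be weak and polarized, and it expected C4-O5 to change before C7-S3. The forecaster reasoned that a well-aligned cyclic arrangement should settle the height of the barrier, and it guessed a figure for that height.

Now to the path itself, and first to how its numbers are counted: barriers are counted from the minimum at the reactant end of the path; unless something else is named they are given in electronic energy, in the gas phase, at B3LYP-D3(BJ)/def2-SVP. For the bonds, by bond order is meant the Wiberg bond order in the IAO basis, by charge the IAO charge.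

The two bonds to keep an eye on are the one that forms between C7 and S3 and the one that breaks between C4 and O5. Take them at the near edge of the stretch in which the bonds change. 1% into the stretch of the path in which the bonds change, the electronic energy at B3LYP-D3(BJ)/def2-SVP in the gas phase stands at 7.1 kcal/mol above the minimum at the reactant end of the path; C7-S3 is 2.86 Å long (bond order 0.04), C4-O5 is 1.47 Å long (0.90).

Next comes the top of the climb. Where on the path does it lie? The transition state lies at 48% of the stretch of the path in which the bonds change.

And how high is it? For the climb from the sulfenate the calculation finds a barrier of 18.7 kcal/mol in electronic energy above the minimum at the reactant end of the path at B3LYP-D3(BJ)/def2-SVP in the gas phase. Right beside it stands a barrier of 18.5 kcal/mol in electronic energy above the minimum at the reactant end of the path at ωB97M-V/def2-TZVP//B3LYP-D3(BJ)/def2-SVP in the gas phase. On the height of the climb, the blind forecast of 20.0 kcal/mol for the barrier in electronic energy above the minimum at the reactant end of the path at B3LYP-D3(BJ)/def2-SVP in the gas phase was 1.3 kcal/mol too high, which counts as a hit.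

What do the two bonds look like around the top? 51% into the stretch of the path in which the bonds change, the electronic energy at B3LYP-D3(BJ)/def2-SVP in the gas phase stands at 18.6 kcal/mol above the minimum at the reactant end of the path; C7-S3 is 2.17 Å long (bond order 0.51), C4-O5 is 1.90 Å long (0.46).

Where along the stretch is each of the two bonds half changed? C7-S3 is half changed at 39% of the stretch of the path in which the bonds change, and C4-O5 is half changed at 49% of that stretch. As for the sequence of the two, the blind forecast that C4-O5 would change before C7-S3 along the path has the numbers leaning against it: they put C7-S3 ahead, though not by enough on every measure for a firm call.

Two questions about the shape of the path remain. The forecast that the transition state would be early does not hold: judged by how far the bond changes have come, the transition state is central. The forecast that the path would run in one stage holds: along the path the bonds change in one stage.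

Now turn to the other edge of the stretch and read C7-S3 and C4-O5 once again. 98% into the stretch of the path in which the bonds change, the electronic energy at B3LYP-D3(BJ)/def2-SVP in the gas phase stands at 8.7 kcal/mol above the minimum at the reactant end of the path; C7-S3 is 1.91 Å long (bond order 0.73), C4-O5 is 2.76 Å long (0.05). At 98% of that stretch the path is not yet at its end: the energy there lies 3.9 kcal/mol above the minimum at the product end of the path. The step has a reaction energy in electronic energy between the minima at the two ends of the path at B3LYP-D3(BJ)/def2-SVP in the gas phase that comes to 4.8 kcal/mol. A basis as small as def2-SVP describes oxidised sulfur poorly. With the geometries unchanged, a better level, ωB97M-V/def2-TZVP, gives this step a reaction energy of -4.1 kcal/mol. In electronic energy the step is therefore downhill, not uphill.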